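What separates the two computed barriers of this step, and what do I allow for on a next step of its class?

Start with the groups at the reacting atoms in `COC(=O)[C@H]1C[C@:7]2(C)[N:2]=[N:8][C@H:3]1[N:1]=[N:9]2>>COC(=O)[C@H]1C[C:7](C)=[N:2][N:8]=[CH:3]1.[N:1]#[N:9]`: C7 bears a methyl group and the ring methylene, and C3 bears one hydrogen and the ring carbon that carries the methyl ester group. The step drawn here, read from left to right, is a retro-Diels-Alder loss of dinitrogen from the bicyclic adduct of an azine and an alkene.

The reactant is a bicycle with C7 and C3 as its bridgeheads, joined by three bridges of two atoms each. In one bridge N2 stands on C7 and N8 on C3, double-bonded to each other. In the second, N9 stands on C7 and N1 on C3, also double-bonded to each other. The third is the methylene and the ester-bearing carbon. Two bonds break, C7-N9 and N1-C3, and N9 and N1 leave as dinitrogen, joined by a triple bond. In the six-membered ring that remains, C7-N2 rises to a double bond, C3-N8 rises to a double bond, and N8-N2 drops to a single bond. C7 now bears the methyl group and C3 its hydrogen.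

Counted from the reactant at its lowest located minimum: electronic energies, gas phase, geometries from B3LYP-D3(BJ)/def2-SVP throughout. The barrier of this step: 9.3 kcal/mol at B3LYP-D3(BJ)/def2-SVP; 8.1 kcal/mol at B3LYP-D3(BJ)/def2-TZVP; the move, -1.2 kcal/mol. In its class, 376 steps computed alike, the same change comes to -1.3 kcal/mol in the median and to between -1.5 kcal/mol and -1.1 kcal/mol in eight of ten: this step lies inside that span. Add the class's median to a barrier at B3LYP-D3(BJ)/def2-SVP: in eight of ten or more of these steps the sum lay within 0.2 kcal/mol of the barrier at B3LYP-D3(BJ)/def2-TZVP; on a next step of the class allow for as much. If nothing is added, this step's barrier at B3LYP-D3(BJ)/def2-SVP is 1.2 kcal/mol off the one at B3LYP-D3(BJ)/def2-TZVP; with the median added the sum reads 8.0 kcal/mol and misses by 0.1 kcal/mol: within the allowance. The 376 steps counted include this step.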